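`CCOC(=O)[C:10]1=[C:1](c2ccccc2)[O:7][C:8](=[O:9])[C:2]1=[O:6]>>CCOC(=O)[C:10]([C:1](c1ccccc1)=[O:7])=[C:2]=[O:6].[C-:8]#[O+:9]`

`c1ccc([C:1]2=[C:10](C3OCCO3)[C:2](=[O:6])[C:8](=[O:9])[O:7]2)cc1>>[O+:9]#[C-:8].c1ccc([C:1](=[O:7])[C:10](C2OCCO2)=[C:2]=[O:6])cc1`

Read from left to right, both reactions drawn here are of one class: each is a loss of carbon monoxide from a furan-2,3-dione to an alpha-oxoketene.

The single change is the group on C10. The ethoxycarbonyl member has an ester group there, attached through its carbonyl carbon; the 1,3-dioxolan-2-yl member has a saturated ring, attached through the carbon between that ring's two oxygens. The rest of the drawing is the same in both.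

Each reactant has a five-membered ring with four carbons and one oxygen. Going round it: C1 carries the phenyl group and is double-bonded to C10, O7 links C1 to C8, C8 is a carbonyl carbon with O9, and C2 is a carbonyl carbon with O6, bonded to C10.

Two bonds break, the same pair in both members: O7-C8 and C8-C2. This releases C8 and O9 as carbon monoxide and opens the ring. No new bond forms between atoms that were unconnected. O7-C1 rises to a double bond, C10-C1 drops to a single bond, C2-C10 rises to a double bond, and C8-O9 rises to a triple bond.

The changed group sits directly on C10, which is next to both C1 and C2. C10 keeps its three neighbours, and the group stays attached to it. In the organic product, C10 carries the group, a benzoyl unit built from C1 and O7, and a ketene unit built from C2 and O6.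

The two barriers have the same kind of zero: the reactant at its lowest located minimum; the level B3LYP-D3(BJ)/def2-SVP and the gas phase apply to every barrier here; both kinds of energy are computed on one set of geometries, optimised at B3LYP-D3(BJ)/def2-SVP, with the harmonic frequencies from there; no lower barrier is named where the two lie within 1.0 kcal/mol; zero-point-corrected means that the zero-point energy of the harmonic vibrations is added to the electronic energy.

For the ethoxycarbonyl member the barrier in electronic energy is 31.2 kcal/mol, for the 1,3-dioxolan-2-yl member it is 32.4 kcal/mol; the gap is 1.2 kcal/mol, and the lower barrier is the ethoxycarbonyl member's.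

In the zero-point-corrected energy one finds a barrier of 28.2 kcal/mol for the ethoxycarbonyl member and of 29.4 kcal/mol for the 1,3-dioxolan-2-yl member: the two lie 1.2 kcal/mol apart, and the ethoxycarbonyl member has the lower barrier.

The barriers move by -3.0 kcal/mol for the ethoxycarbonyl member and by -3.0 kcal/mol for the 1,3-dioxolan-2-yl member between electronic energy and the zero-point-corrected energy; the gap, the 1,3-dioxolan-2-yl member's barrier less the ethoxycarbonyl member's, stays at +1.2 kcal/mol: unchanged to the tenth.

Taking the counted pairs of the class together, 345 pairs of 238 reactions, barriers move by 2.8 kcal/mol in the median, gaps by 0.1 kcal/mol, each taken without its sign; in eight of ten pairs the gap moves by 0.2 kcal/mol at most; of the 196 pairs whose gap is called in electronic energy, the order in the zero-point-corrected energy is the same in 191, the reverse in none and too close to call in 5; the count takes in this pair too.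

For a further pair of this class, the estimate of the gap in the zero-point-corrected energy is the gap in electronic energy, to within 0.2 kcal/mol in eight cases of ten; against a gap's 0.1 kcal/mol, a barrier's own median move is 2.8 kcal/mol: twice as much or more; the 0.2 kcal/mol comes from the spread of the gaps' moves and says nothing of the error of the harmonic treatment.

With 0.0 kcal/mol, the move of this pair's gap lies within the allowance of 0.2 kcal/mol; the order of the two holds, with the ethoxycarbonyl member the lower in electronic energy as in the zero-point-corrected energy.

How often such an estimate holds was counted on some computed cases of the class; for further cases it may hold less often.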